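A: We start at the reactant end, with a four-membered ring that carries a carbonyl group, a tert-butyl group and two methyl groups.

B: Give me the atoms by label.

A: With labels it reads `CC(C)(C)[C:6]1=[CH:3][C:2](=O)[C:5]1(C)C`. C2 holds the carbonyl oxygen and is bonded to C3 and C5. C3 has one hydrogen and a double bond to C6. C6 bears the tert-butyl group, and C5 bears the two methyl groups.

B: Now show me the whole step.

A: As drawn it runs `CC(C)(C)[C:6]1=[CH:3][C:2](=O)[C:5]1(C)C>>CC(C)(C)[C:6]([CH:3]=[C:2]=O)=[C:5](C)C`. As drawn, from left to right, this step is an electrocyclic ring opening of a cyclobutenone to a vinylketene.

B: Read the two sides against each other, bond by bond.

A: C2-C5 breaks, and that is the ring bond between the carbonyl carbon and the carbon with the two methyl groups. C3-C6 drops to a single bond. C2-C3 rises to a double bond, which gives C2 double bonds to C3 and to oxygen. C6-C5 rises to a double bond. C5 keeps its two methyl groups and C6 keeps its tert-butyl group. The product has no ring.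

B: C2-C5 is the bond to watch. Which conventions hold for the numbers on it?

A: Unless something else is named, an energy here is an electronic energy at B3LYP-D3(BJ)/def2-SVP in the gas phase and a barrier is counted from the minimum at the reactant end of the path. By bond order is meant the Wiberg bond order in the IAO basis, by charge the IAO charge.

B: Take C2-C5 at a point near the start of the stretch. What are its length and bond order, and what is the energy there?

A: 5% of the way along the stretch of the path in which the bonds change, the electronic energy at B3LYP-D3(BJ)/def2-SVP in the gas phase lies 15.6 kcal/mol above the minimum at the reactant end of the path; C2-C5 measures 1.67 Å (bond order 0.82).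

B: At which point has C2-C5 come to the middle of its change?

A: C2-C5 reaches half of its change at 41% of the stretch of the path in which the bonds change.

B: Where does the transition state lie?

A: The transition state is reached at 48% of that stretch. Judged by how far the bond changes have come, the transition state is late. The path has a single stage.

B: How high does the transition state stand?

A: The calculation gives a barrier of 30.0 kcal/mol in electronic energy above the minimum at the reactant end of the path at B3LYP-D3(BJ)/def2-SVP in the gas phase. Beside it stands a barrier of 33.5 kcal/mol in electronic energy above the minimum at the reactant end of the path at ωB97M-V/def2-TZVP//B3LYP-D3(BJ)/def2-SVP in the gas phase.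

B: What are the length and bond order of C2-C5 at the next point on the path?

A: 49% of the way along the stretch of the path in which the bonds change, the electronic energy at B3LYP-D3(BJ)/def2-SVP in the gas phase lies 30.0 kcal/mol above the minimum at the reactant end of the path; C2-C5 measures 2.14 Å (bond order 0.36). The point at 49% of that stretch is not the path's end: its energy stands 21.8 kcal/mol above the minimum at the product end of the path. The step has a reaction energy of 8.2 kcal/mol in electronic energy between the minima at the two ends of the path at B3LYP-D3(BJ)/def2-SVP in the gas phase.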